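Notes to self on `N[CH:6](C/[N:1]=[CH:9]/O)[NH2:5]>>N[CH:6]1C[N:1]1[CH:9](O)[NH2:5]`. Reading the reactant `N[CH:6]([NH2:5])C/[N:1]=[CH:9]/O` as drawn: C6 carries two amino groups, one of them N5, plus a hydrogen and a methylene group. That methylene group links C6 to the imine nitrogen N1. N1 is double-bonded to C9, and C9 bears a hydroxyl group and a hydrogen.

In the product `[NH2:5][CH:9](O)[N:1]1C[CH:6]1N`, N1, the methylene carbon and C6 make up a three-membered ring. C6 keeps its other amino group. C9 now sits outside that ring on N1 and holds the hydroxyl group together with N5.

What has to happen, bond by bond: C6-N1 forms, which closes the small ring. C6-N5 breaks, and N5-C9 forms, so the amino group moves from C6 to C9. C9-N1 drops to a single bond. At the saddle point the reacting atoms N1, C9, N5 and C6 form a ring of four atoms.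

Open questions for later. How high is the barrier for this amino shift at the level where the geometries were optimised? What do the single points at the remaining levels give for the same stationary points, and in which direction does each shift go?

Convention before any energy: what follows is electronic energy at B3LYP-D3(BJ)/def2-SVP in the gas phase wherever nothing else is named, with each barrier counted from the minimum at the reactant end of the path. For the climb itself the calculation returns a barrier in electronic energy above the minimum at the reactant end of the path at B3LYP-D3(BJ)/def2-SVP in the gas phase that comes to 59.6 kcal/mol. The product end lies at a reaction energy in electronic energy between the minima at the two ends of the path at B3LYP-D3(BJ)/def2-SVP in the gas phase that comes to 21.3 kcal/mol.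

Now the same functional and basis set minus the correction term, where the single points yield a barrier in electronic energy above the minimum at the reactant end of the path at B3LYP/def2-SVP//B3LYP-D3(BJ)/def2-SVP in the gas phase that comes to 60.6 kcal/mol. As for the shift, in electronic energy in the gas phase, the change from B3LYP-D3(BJ)/def2-SVP to B3LYP/def2-SVP//B3LYP-D3(BJ)/def2-SVP moves the barrier, counted from the minimum at the reactant end of the path, by 0.9 kcal/mol, which counts as about the same.

Next level, with its own basis set: here I find a barrier in electronic energy above the minimum at the reactant end of the path at M06-2X/def2-TZVP//B3LYP-D3(BJ)/def2-SVP in the gas phase that comes to 62.2 kcal/mol. Against the geometry's own level, in electronic energy in the gas phase, the change from B3LYP-D3(BJ)/def2-SVP to M06-2X/def2-TZVP//B3LYP-D3(BJ)/def2-SVP raises the barrier, counted from the minimum at the reactant end of the path, by 2.5 kcal/mol. Its companion number is a reaction energy in electronic energy between the minima at the two ends of the path at M06-2X/def2-TZVP//B3LYP-D3(BJ)/def2-SVP in the gas phase that comes to 17.5 kcal/mol.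

The remaining level comes out with a barrier in electronic energy above the minimum at the reactant end of the path at ωB97M-V/def2-TZVP//B3LYP-D3(BJ)/def2-SVP in the gas phase that comes to 61.0 kcal/mol. There is also a reaction energy in electronic energy between the minima at the two ends of the path at ωB97M-V/def2-TZVP//B3LYP-D3(BJ)/def2-SVP in the gas phase that comes to 19.5 kcal/mol. For the comparison with the starting level, in electronic energy in the gas phase, the change from B3LYP-D3(BJ)/def2-SVP to ωB97M-V/def2-TZVP//B3LYP-D3(BJ)/def2-SVP raises the barrier, counted from the minimum at the reactant end of the path, by 1.4 kcal/mol.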